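`C[CH:5]([O:4]N)[CH2:1][OH:3]`

The bonds to track are C5-O3, C1-O4, C5-O4 and C1-O3, all in `C[CH:5]([O:4]N)[CH2:1][OH:3]>>C[CH:5]([OH:3])[CH2:1][O:4]N`. The class of this step gathers steps that start from one molecule, drawn from two public data sets and recomputed alike, in each of which, as here, two carbon-oxygen bonds form and two carbon-oxygen bonds break. Membership goes by the changing bonds and by which of them share an atom, not by what else the molecule bears; the largest member has 9 non-hydrogen atoms.

The reactant is a three-carbon chain with an oxygen group on each of two neighbouring carbons. C5 is the middle carbon: it carries the methyl group, one hydrogen, C1 and O4, four different partners, and the drawing gives it no configuration. O4 links C5 to an amino group. C1 is the methylene end of the chain, and it carries the hydroxyl oxygen O3. The reactant has no ring and no formal charge. Both carbons are saturated, and every bond on the list is a single bond between a carbon and an oxygen. C5-O4 breaks and C1-O3 breaks, while C5-O3 forms and C1-O4 forms. The reacting atoms are C1, C5, O3 and O4, and at the saddle point they form a ring of four atoms. In the product, C5 bears the hydroxyl group through the new C5-O3 bond, and C1 bears O4 with its amino group through the new C1-O4 bond.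

The geometries come from B3LYP-D3(BJ)/def2-SVP; the barriers, electronic energies in the gas phase, count from the minimum at the reactant end of the path. The barrier of this step: 91.5 kcal/mol at M06-2X/def2-TZVP; 85.5 kcal/mol at ωB97M-V/def2-TZVP; the move, -6.0 kcal/mol. The class's own record, 127 steps computed alike: a median move of -5.4 kcal/mol, eight of ten from -6.3 kcal/mol to -3.8 kcal/mol: this step lies inside that span. What carries over to a next step computed alike is the barrier at M06-2X/def2-TZVP plus the class's median, with an allowance of 1.6 kcal/mol, as an estimate of the barrier at ωB97M-V/def2-TZVP: it held in eight of ten or more of these steps. If nothing is added, this step's barrier at M06-2X/def2-TZVP is 6.0 kcal/mol off the one at ωB97M-V/def2-TZVP; adding the median gives 86.1 kcal/mol and leaves 0.6 kcal/mol: within the allowance. This step is itself among the 127 steps counted.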